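A: The forecaster saw the drawn structures, the bonds that change, the level and the medium. It saw no number from the calculation. The drawing is this: `COC(=O)[C:5]1=[CH:6][CH2:8]N(C(C)=O)[CH2:9]1>>COC(=O)[c:5]1[cH:6][cH:8]n(C(C)=O)[cH:9]1.[H][H]`.

B: What kind of step is that?

A: As drawn, from left to right, this step is a loss of dihydrogen from a five-membered ring (a 1,4-elimination across the ring).

B: Read the structures for me. What sits where?

A: The ring holds C5, C6, C8, the nitrogen and C9. A double bond joins C5 and C6. C5 carries the ester group, and the nitrogen carries the acetyl group. H8 sits on C8 and H9 sits on C9. H8-C8 and C9-H9 break, and H8-H9 forms. As drawn, C6-C5 drops to a single bond, while C8-C6 rises to a double bond and C5-C9 rises to a double bond.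

B: What did the forecaster make of the cost?

A: The forecaster reasoned that two strong carbon-hydrogen bonds would have to be largely broken before H8-H9 and the new ring paid anything back. It thought a five-membered ring with nitrogen would repay less than a benzene ring. It expected the acetyl group on the nitrogen to mute that gain further. The forecaster inferred a figure for the barrier from that balance.

B: And the two stretching bonds?

A: The forecaster reasoned that C9 next to the ester-bearing carbon would give up its hydrogen a little more readily. Both bonds should be stretched at the saddle point, with C9-H9 somewhat longer than H8-C8.

B: Where on the path would the saddle point lie?

A: The forecaster judged that bond breaking and the making of H8-H9 would both stand near the middle of their change there. It concluded that the transition state would be central.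

B: Now the calculation. What does the saddle point look like?

A: The optimised saddle point has a single imaginary frequency of 1695i cm-1, and along the path the bonds change in one stage.

B: Take H8-C8.

A: The calculation has H8-C8 measuring 1.11 Å at the reactant end of the path and H8-C8 measuring 1.52 Å at the transition state. The forecast of 1.46 Å for H8-C8 is 0.06 Å shorter than the calculated value and counts as a hit.

B: And the partner on the other side of the ring, C9-H9?

A: That bond starts with C9-H9 measuring 1.11 Å at the reactant end of the path and reaches C9-H9 measuring 1.49 Å at the transition state. The forecast of 1.52 Å for C9-H9 is 0.03 Å longer than the calculated value and counts as a hit. Side by side, H8-C8 at the transition state, 1.52 Å, and C9-H9, 1.49 Å, are about the same. The new bond between the hydrogens has H8-H9 measuring 1.09 Å at the transition state, against H8-H9 measuring 0.76 Å at the product end of the path.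

B: How high is the climb to that geometry?

A: The level is ωB97M-V/def2-TZVP//B3LYP-D3(BJ)/def2-SVP in the gas phase and the energies are given in electronic energy, unless something else is named; a barrier is counted from the reactant at its lowest located minimum. Overall, the step has a reaction energy in electronic energy between the separate, relaxed molecules of the two sides at ωB97M-V/def2-TZVP//B3LYP-D3(BJ)/def2-SVP in the gas phase that comes to 15.8 kcal/mol. On the geometries optimised at B3LYP-D3(BJ)/def2-SVP, the saddle point's and those of the minima on both sides, the barrier in electronic energy above the reactant at its lowest located minimum in the gas phase comes to 57.4 kcal/mol at B3LYP-D3(BJ)/def2-SVP, 62.0 kcal/mol at B3LYP/6-31G(d), 58.2 kcal/mol at B3LYP-D3(BJ)/def2-TZVP, 62.6 kcal/mol at M06-2X/6-31G(d) and 60.0 kcal/mol at ωB97M-V/def2-TZVP. The blind forecast of 52.0 kcal/mol for the barrier in electronic energy above the reactant at its lowest located minimum at ωB97M-V/def2-TZVP//B3LYP-D3(BJ)/def2-SVP in the gas phase lies 8.0 kcal/mol under the calculated value.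

B: Does a medium around the molecule change the picture?

A: Going from the gas phase to a conductor-like polarizable continuum model of acetonitrile at B3LYP-D3(BJ)/def2-SVP, in electronic energy, raises the barrier, counted from the reactant at its lowest located minimum, by 1.2 kcal/mol. Going from the gas phase to a conductor-like polarizable continuum model of toluene at B3LYP-D3(BJ)/def2-SVP, in electronic energy, moves the barrier, counted from the reactant at its lowest located minimum, by 0.7 kcal/mol, which counts as about the same.

B: Last question. How far have the bonds come at the saddle point?

A: By bond order is meant the Wiberg bond order in the IAO basis, by charge the IAO charge, at B3LYP-D3(BJ)/def2-SVP. The three bonds to hydrogen stand at an H8-H9 bond order of 0.40 at the transition state, an H8-C8 bond order of 0.46 and a C9-H9 bond order of 0.48. Around the ring the calculation has a C8-C6 bond order of 1.25, a C5-C9 bond order of 1.19 and a C6-C5 bond order of 1.56.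

B: What do the two departing hydrogens carry?

A: H8 carries a charge of 0.15 e on H8 at the reactant end of the path and a charge of 0.01 e on H8 at the transition state. H9 carries a charge of 0.14 e on H9 at the reactant end of the path and a charge of 0.00 e on H9 at the transition state.

B: And the motion across the saddle point?

A: H8-H9 makes up 56% of the stretching of the three forming and breaking bonds in the imaginary mode. Along the path H8-C8 and C9-H9 change together. The three forming and breaking bonds have made 46% of their change in bond order on average at the transition state. The calculation also assigns a synchronicity of 0.94 at the transition state. The blind forecast that the transition state would be central holds: this is a central transition state.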